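`[H]/N=[C:6](\C)[NH2:1].[H]/N=[C:4](\N)[N:5](C)C`

A ring of four atoms, N1, C4, N5 and C6, carries every bond change at the saddle point of this exchange: `[H]/N=[C:6](\C)[NH2:1].[H]/N=[C:4](\N)[N:5](C)C>>[H]/N=[C:6](\C)[N:5](C)C.N=[C:4](N)[NH2:1]`. Reading it as a bench chemist, I see two carbons trading groups. C6 starts with a methyl group, an imine nitrogen and the amino nitrogen N1. C4 starts with an imine nitrogen, an amino group of its own and the dimethylamino nitrogen N5. C6-N1 breaks and N5-C4 breaks; N5-C6 forms and C4-N1 forms. Each side of the arrow has one carbon bearing three nitrogens and one carbon bearing a methyl group and two nitrogens.

Anyone planning around this swap has three things to ask. How high is the barrier to passing through that ring? What is the energy difference between the two sides of the arrow? And how far do those numbers differ from one level of theory to another, with the structures kept as they are?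

The saddle point and the minima on both sides were optimised at B3LYP-D3(BJ)/def2-SVP, and every other level here is a single point on those structures. Unless something else is named, an energy here is an electronic energy at B3LYP-D3(BJ)/def2-SVP in the gas phase, and a barrier is counted from the separated molecules. The calculation gives a 59.9 kcal/mol barrier in electronic energy above the separated molecules at B3LYP-D3(BJ)/def2-SVP in the gas phase. For the swap overall, there is a reaction energy in electronic energy between the separate, relaxed molecules of the two sides at B3LYP-D3(BJ)/def2-SVP in the gas phase that comes to -0.5 kcal/mol.

Next comes B3LYP/def2-SVP, on the same structures. Computed this way, the step has a 69.8 kcal/mol barrier in electronic energy above the separated molecules at B3LYP/def2-SVP//B3LYP-D3(BJ)/def2-SVP in the gas phase. Alongside it stands a reaction energy in electronic energy between the separate, relaxed molecules of the two sides at B3LYP/def2-SVP//B3LYP-D3(BJ)/def2-SVP in the gas phase that comes to -0.4 kcal/mol. Going from B3LYP-D3(BJ)/def2-SVP to B3LYP/def2-SVP//B3LYP-D3(BJ)/def2-SVP, in electronic energy in the gas phase, raises the barrier, counted from the separated molecules, by 9.8 kcal/mol.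

The remaining level is ωB97M-V/def2-TZVP, a different functional with a different basis set. Here the step has a 64.7 kcal/mol barrier in electronic energy above the separated molecules at ωB97M-V/def2-TZVP//B3LYP-D3(BJ)/def2-SVP in the gas phase. For the swap overall, this single point yields a reaction energy in electronic energy between the separate, relaxed molecules of the two sides at ωB97M-V/def2-TZVP//B3LYP-D3(BJ)/def2-SVP in the gas phase that comes to -0.8 kcal/mol. Going from B3LYP-D3(BJ)/def2-SVP to ωB97M-V/def2-TZVP//B3LYP-D3(BJ)/def2-SVP, in electronic energy in the gas phase, raises the barrier, counted from the separated molecules, by 4.7 kcal/mol.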